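Let us put the step on the board, `CC(=O)O[C:6](=[CH2:4])[CH2:7][O:9][C:3](C)=[S:5]>>CC(=O)O[C:6]([CH2:4][S:5][C:3](C)=[O:9])=[CH2:7]`, and name what has to change: S5-C4 forms and O9-C7 breaks. In the same step C3-O9 rises to a double bond and S5-C3 drops to a single bond. On the allyl part, C7-C6 rises to a double bond and C6-C4 drops to a single bond. The acetoxy group on C6 keeps its bonds as drawn.

The step drawn here, read from left to right, is a [3,3] rearrangement of an O-allylic thiono compound to the S-allylic thiolo compound, drawn as one step.

In the calculation the reacting atoms form a ring of six atoms at the saddle point, a chair. That saddle point is one point on the surface, yet we can quote its height in several ways. How high is it? Which kind of energy do we mean when we say "the barrier"? And from where do we start counting?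

We need a convention before any energy goes on the board: unless something else is named, an energy here is an electronic energy at ωB97M-V/def2-TZVP on geometries from B3LYP-D3(BJ)/def2-SVP in the gas phase and a barrier is counted from the reactant at its lowest located minimum. On that convention the saddle point sits at a barrier that comes to 36.1 kcal/mol above the reactant at its lowest located minimum, in electronic energy at ωB97M-V/def2-TZVP//B3LYP-D3(BJ)/def2-SVP in the gas phase.

Now we walk through the kinds of energy, one at a time. The vibrational ground state comes in, and we write down a barrier that comes to 34.2 kcal/mol above the reactant at its lowest located minimum, in electronic energy with zero-point energy at ωB97M-V/def2-TZVP//B3LYP-D3(BJ)/def2-SVP in the gas phase. The next entry is a barrier that comes to 34.1 kcal/mol above the reactant at its lowest located minimum, in enthalpy at ωB97M-V/def2-TZVP//B3LYP-D3(BJ)/def2-SVP in the gas phase.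

The free energy of activation is the gap in free energy between the transition state and the reactant.

For this quantity the calculation has a barrier that comes to 34.3 kcal/mol above the reactant at its lowest located minimum, in free energy (harmonic, 1 atm) at ωB97M-V/def2-TZVP//B3LYP-D3(BJ)/def2-SVP in the gas phase. We turn to the treatment of the low modes, and the entry becomes a barrier that comes to 34.4 kcal/mol above the reactant at its lowest located minimum, in free energy (low modes after Grimme, 1 atm) at ωB97M-V/def2-TZVP//B3LYP-D3(BJ)/def2-SVP in the gas phase. What about the standard state? The harmonic treatment gives a barrier that comes to 34.3 kcal/mol above the reactant at its lowest located minimum, in free energy (harmonic, 1 M) at ωB97M-V/def2-TZVP//B3LYP-D3(BJ)/def2-SVP in the gas phase. The treatment of the low modes beside it gives a barrier that comes to 34.4 kcal/mol above the reactant at its lowest located minimum, in free energy (low modes after Grimme, 1 M) at ωB97M-V/def2-TZVP//B3LYP-D3(BJ)/def2-SVP in the gas phase.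

Now the starting point of the count. One molecule stands on the board, with no partner. The minimum at the reactant end of the path is a starting point of its own, and from there we have a barrier that comes to 35.8 kcal/mol above the minimum at the reactant end of the path, in electronic energy at ωB97M-V/def2-TZVP//B3LYP-D3(BJ)/def2-SVP in the gas phase.

Where does the step lead? The step has a reaction energy of -13.1 kcal/mol between the minima at the two ends of the path, in electronic energy at ωB97M-V/def2-TZVP//B3LYP-D3(BJ)/def2-SVP in the gas phase. We also note a reaction energy of -12.5 kcal/mol between the minima at the two ends of the path, in electronic energy at B3LYP-D3(BJ)/def2-SVP in the gas phase.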